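I look at the drawing: `s1ccc(c1-c1ccccc1)/[CH:9]=[N:6]\c1ccc(cc1)F.[C@H]1([C:1]([OH:2])=O)[N:10](CCC1)/[CH:8]=[CH:5]\C>>Fc1ccc([NH:6][C@@H:9]([C@H:5](C)/[CH:8]=[N+:10]2/CCC[C@H]2[C:1]([O-:2])=O)c2ccsc2-c2ccccc2)cc1`.

The forecaster thought at once of C5 of the enamine attacking the imine carbon C9. It pictured the acid on the pyrrolidine ring handing H2 to N6 in the same event.

The step is an addition of a proline enamine to an imine.

I read the drawing for myself now. Two bonds form, C9-C5 and N6-H2. One bond breaks, H2-O2. C8-C5 falls to a single bond. N6-C9 drops to a single bond. N10-C8 rises to a double bond. In the reactants H2 sits on O2. In the product the former H2 sits on N6. There N10 carries a formal positive charge and O2 a formal negative charge. I commit to that reading and go back to the forecaster.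

The forecaster reasoned that in the gas phase an uncompensated anion on N6 would be very costly. It concluded that proton transfer should accompany bond formation. The forecaster argued that N6 would be only moderately basic with its fluorophenyl group, but that it would become far more basic as C9 rehybridised. It expected H2 past the midpoint toward N6 but short of full transfer. It expected N6-H2 to be noticeably longer than a finished bond. The forecaster reasoned that the imine would be activated only once the proton was substantially delivered. It judged that this implied a moderately late geometry with a fairly short C9-C5 distance. The forecaster thought the barrier would be mainly a cost of charge separation offset by acid activation.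

Now I turn to the energies: barriers start from the two partners' complex, as gas-phase electronic energy.

Both geometries and energies were obtained with OrbMol v2, which is a neural network potential.

I take the two sides of the step together and note a 6.2 kcal/mol reaction energy from one end of the path to the other. For the climb itself I write down a 21.2 kcal/mol barrier. The blind forecast of 12.0 kcal/mol for the barrier ended up 9.2 kcal/mol too low. The barrier counts from a single conformer and arrangement of the partners, and a lower one may exist.

Next I look at the new carbon-carbon bond. In the product I find C9-C5 at 1.60 Å at the product end of the path. The saddle point has C9-C5 of length 2.25 Å at the saddle. The forecast of 2.05 Å for C9-C5 came out 0.20 Å too short.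

I want the bond orders as well: GFN2-xTB supplied the bond orders, of Wiberg's kind. At the saddle point I read C9-C5 with a bond order of 0.33 at the transition state. Beside it I put C8-C5 with a bond order of 1.40 and N10-C8 with a bond order of 1.41. I add N6-C9 with a bond order of 1.34 and O2-C1 with a bond order of 1.48.

Now the proton. In the reactant I find H2-O2 measuring 1.00 Å in the path's first minimum. The saddle point has H2-O2 measuring 1.74 Å in the transition structure. Its two bonds to H2 show H2-O2 with a bond order of 0.07 and N6-H2 with a bond order of 0.83. On the nitrogen side I note N6-H2 measuring 1.02 Å at the path's end. The saddle point has N6-H2 at 1.04 Å in the transition state. The forecast of 1.20 Å for N6-H2 proved 0.16 Å too long. The potential imitates ωB97M-V with def2-TZVPD. One shift fitted to DFT on like steps lowered the energy of the saddle point by three tenths of a kcal/mol. Zero-point energy is left out of the electronic energies, while a hydrogen moves in this step.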